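How high is the barrier of the step `C1CC1[N+:8](=[CH2:5])[O-:3].FC[C:2]#[CH:6]>>FC[C:2]1=[CH:6][O:3][N:8](C2CC2)[CH2:5]1`, and how does the quoted value depend on the level of theory and the medium?

In `[CH2:5]=[N+:8]([O-:3])C1CC1` the cyclopropyl group sits on N8, which also bears O3 and the methylene carbon C5. N8 carries the positive formal charge and O3 the negative one. In `[CH:6]#[C:2]CF` the fluoromethyl group sits on C2, and C6 is the terminal alkyne carbon with its hydrogen. Two bonds form, C5-C2 and O3-C6, and a ring of five atoms closes. C5-N8 drops to a single bond. C2-C6 is drawn triple on the left and double on the right. The step drawn here, read from left to right, is a 1,3-dipolar cycloaddition of a nitrone to an alkyne.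

The forecaster reasoned from the barriers of simple alkyl nitrones with weakly activated alkynes. It thought the cyclopropyl group would add little hindrance because the methylene end was unsubstituted. The forecaster expected the fluoromethyl group to lower the alkyne orbitals slightly. That should help the main interaction with the nitrone and should put the barrier a bit below that of a plain alkyl alkyne. The forecaster judged that trading a carbon-carbon triple bond and a carbon-nitrogen double bond for two new sigma bonds and a ring double bond would be strongly exothermic. It expected the weak nitrogen-oxygen bond and the five-membered ring to temper this somewhat.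

The setting, unless another is named: electronic energy, ωB97M-V/def2-TZVP//B3LYP-D3(BJ)/def2-SVP, the gas phase, with a barrier measured from the separated molecules. The calculation gives an 11.1 kcal/mol barrier at ωB97M-V/def2-TZVP//B3LYP-D3(BJ)/def2-SVP in the gas phase, in electronic energy, above the separated molecules. The blind forecast of 14.0 kcal/mol for the barrier in electronic energy above the separated molecules at ωB97M-V/def2-TZVP//B3LYP-D3(BJ)/def2-SVP in the gas phase came out 2.9 kcal/mol too high.

The same saddle point carries other numbers at other levels: keeping the structures of the saddle point and of the minima on both sides as B3LYP-D3(BJ)/def2-SVP gave them, the barrier in electronic energy above the separated molecules in the gas phase is 6.1 kcal/mol at B3LYP-D3(BJ)/def2-SVP, 11.5 kcal/mol at B3LYP/6-31G(d), 4.5 kcal/mol at PBE0-D3(BJ)/def2-SVP, 8.4 kcal/mol at ωB97X-D/def2-SVP and 11.1 kcal/mol at ωB97M-V/def2-TZVP. Level by level, set against B3LYP-D3(BJ)/def2-SVP, B3LYP/6-31G(d)//B3LYP-D3(BJ)/def2-SVP raises the barrier, counted from the separated molecules, by 5.4 kcal/mol; both barriers are in electronic energy in the gas phase. A second comparison concerns the range-separated functional: set against B3LYP-D3(BJ)/def2-SVP, ωB97X-D/def2-SVP//B3LYP-D3(BJ)/def2-SVP raises the barrier, counted from the separated molecules, by 2.3 kcal/mol; both barriers are in electronic energy in the gas phase. A third completes the set: set against B3LYP-D3(BJ)/def2-SVP, PBE0-D3(BJ)/def2-SVP//B3LYP-D3(BJ)/def2-SVP lowers the barrier, counted from the separated molecules, by 1.6 kcal/mol; both barriers are in electronic energy in the gas phase.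

The medium comes next. Toluene is the first case: going from the gas phase to a conductor-like polarizable continuum model of toluene at B3LYP-D3(BJ)/def2-SVP, in electronic energy, raises the barrier, counted from the separated molecules, by 2.1 kcal/mol. Its second model gives this: going from the gas phase to the SMD (solvation model based on density) continuum model of toluene at B3LYP-D3(BJ)/def2-SVP, in electronic energy, raises the barrier, counted from the separated molecules, by 1.5 kcal/mol. Acetonitrile is the other case: going from the gas phase to a conductor-like polarizable continuum model of acetonitrile at B3LYP-D3(BJ)/def2-SVP, in electronic energy, raises the barrier, counted from the separated molecules, by 3.9 kcal/mol. Going from the gas phase to the SMD (solvation model based on density) continuum model of acetonitrile at B3LYP-D3(BJ)/def2-SVP, in electronic energy, raises the barrier, counted from the separated molecules, by 2.9 kcal/mol.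

The step leads to `FCC1=CON(C2CC2)C1`. The step shows a -45.0 kcal/mol reaction energy at ωB97M-V/def2-TZVP//B3LYP-D3(BJ)/def2-SVP in the gas phase, in electronic energy, between the minima at the two ends of the path. It also shows a -42.8 kcal/mol reaction energy at B3LYP-D3(BJ)/def2-SVP in the gas phase, in electronic energy, between the minima at the two ends of the path. The reaction has a -53.6 kcal/mol reaction energy at ωB97M-V/def2-TZVP//B3LYP-D3(BJ)/def2-SVP in the gas phase, in electronic energy, between the separate, relaxed molecules of the two sides. The blind forecast of -41.0 kcal/mol for the reaction energy in electronic energy between the separate, relaxed molecules of the two sides at ωB97M-V/def2-TZVP//B3LYP-D3(BJ)/def2-SVP in the gas phase came out 12.6 kcal/mol too high.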